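`CC(C)/[CH:4]=[S+:2]/[O-:8].C[C:7](C=O)=[CH2:6]>>CC(C)[C@H:4]1[S:2][O:8][C@:7](C)(C=O)[CH2:6]1`

`CC(C)/[CH:4]=[S+:2]/[O-:8].CS(=O)(=O)[C:7](C)=[CH2:6]>>CC(C)[C@H:4]1[S:2][O:8][C@:7](C)(S(C)(=O)=O)[CH2:6]1`

One class holds both reactions shown: taken from left to right as drawn, either one is a 1,3-dipolar cycloaddition of a sulfine (a thiocarbonyl oxide) to an alkene.

One group separates the two reactions: C7 carries a formyl group in the formyl member and a methylsulfonyl group in the methylsulfonyl member. Left-hand side, both members: the sulfine, with an isopropyl group on C4, a C4-S2 double bond and O8 on S2, drawn with a positive charge on S2 and a negative charge on O8; beside it an alkene, its methylene end C6 double-bonded to C7, which also has a methyl group. Right-hand side: one neutral molecule, a ring of five atoms running C4, S2, O8, C7, C6 and back to C4. The new bonds are the same in both members: C4-C6 and O8-C7 form. C4-S2 drops to a single bond, and C6-C7 drops to a single bond, so neither double bond is left in the drawing. The formal charges on S2 and O8 are gone as well. The changed group sits directly on C7 on each side, attached through the formyl carbon in one member and through the sulfonyl sulfur in the other. C7 is an atom whose bonds change: an alkene carbon on the left, the ring carbon bearing O8 on the right.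

Lower means further towards the negative; at 1.0 kcal/mol or less apart, two reaction energies are too close to call; the four numbers rest on the structures optimised at B3LYP-D3(BJ)/def2-SVP; one definition serves both members: right-hand side less left-hand side, taken between the separate, relaxed molecules of the two sides; the four reaction energies are electronic energies, computed for the gas phase.

For the reaction energy at B3LYP-D3(BJ)/def2-SVP the calculation returns -43.3 kcal/mol for the formyl member and -51.9 kcal/mol for the methylsulfonyl member: the methylsulfonyl member is lower in reaction energy by 8.6 kcal/mol.

At B3LYP-D3(BJ)/def2-TZVP the formyl member shows a reaction energy of -24.6 kcal/mol, the methylsulfonyl member one of -30.0 kcal/mol; the methylsulfonyl member's reaction energy is the lower of the two, by 5.4 kcal/mol.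

On paper, the methylsulfonyl member's reaction forwards and the formyl member's backwards add up to an exchange, whose energy is the methylsulfonyl member's reaction energy less the formyl member's.

Between B3LYP-D3(BJ)/def2-SVP and B3LYP-D3(BJ)/def2-TZVP the shifts in reaction energy are +18.7 kcal/mol for the formyl member, +21.9 kcal/mol for the methylsulfonyl member; the difference between the two changes by 3.2 kcal/mol, from -8.6 kcal/mol to -5.4 kcal/mol.

Within the class (480 counted pairs from 376 reactions), the median sizes are 18.3 kcal/mol for the shift of a reaction energy and 0.6 kcal/mol for the change of a difference; in eight pairs out of ten the change stays at 1.5 kcal/mol or less; a lower member is named at B3LYP-D3(BJ)/def2-SVP in 374 pairs; at B3LYP-D3(BJ)/def2-TZVP that member stays lower in 329, gives way in 2, and the call is too close in 43; that count includes this pair.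

In the case of one more pair from this class, estimate the difference at B3LYP-D3(BJ)/def2-TZVP by the one at B3LYP-D3(BJ)/def2-SVP; eight times out of ten the two lie within 1.5 kcal/mol; in 329 of the 374 ranked pairs the lower member stays the same; the 0.6 kcal/mol of a difference compares with 18.3 kcal/mol for a reaction energy on its own: at least double; the counts compare one setting with the other and give no verdict on either level.

This pair's own difference changes by 3.2 kcal/mol between the two settings, outside the rule's 1.5 kcal/mol; the ranking is the same both times: the methylsulfonyl member lies lower at B3LYP-D3(BJ)/def2-SVP and at B3LYP-D3(BJ)/def2-TZVP.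

How often such an estimate holds was counted on some computed cases of the class; for further cases it may hold less often.

With the geometries unchanged, a better level, ωB97M-V/def2-TZVP, gives reaction energies of -35.5 kcal/mol for the formyl member and -38.7 kcal/mol for the methylsulfonyl member.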